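Notes to self on the azide plus alkene step. What the forecaster could see: the drawn structures, the list of bonds that change, the method and the medium. What stayed hidden from it: every computed energy, length and bond order.

The structures, for later reference. The reaction is `N#CC[N:9]=[N+:6]=[N-:3].C[C:8](C)=[CH2:5]>>C[C:8]1(C)[N:3]=[N:6][N:9](CC#N)[CH2:5]1`, and partner A is `N#CC[N:9]=[N+:6]=[N-:3]`, which bears N3, N6 and N9, and partner B is `[CH2:5]=[C:8](C)C`, which bears C5 and C8. N9 carries the cyanomethyl group, and N3 is the free end of the chain of three nitrogens. C5 is the methylene end of the alkene, and C8 carries the two methyl groups. N9-C5 forms and N3-C8 forms, so a five-membered ring closes in the product `CC1(C)CN(CC#N)N=N1`.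

Now the reasoning from the structures alone. The forecaster reasoned that the cyanomethyl group pulls electrons and should help the alkene donate into the three-nitrogen unit, which would bring the barrier down somewhat. The forecaster thought that the two methyl groups on C8 would get in the way of N3 and should push the barrier back up a bit. It expected the barrier to land in the usual range for additions of this kind. The same two methyl groups were expected to keep N3 away from C8 at the saddle point, while the bond from N9 to the open methylene carbon should be the tighter one. The forecaster judged that both new bonds would still be stretched and the ring only partly made, so it expected a central transition state.

On to the calculation, geometry to start with. At the saddle point the reacting atoms form a ring of five atoms. On the methylene side, the optimised structure has N9-C5 measuring 2.19 Å at the transition state, against N9-C5 measuring 1.46 Å at the product end of the path. The blind forecast of 2.15 Å for N9-C5 at the transition state was 0.04 Å too short, which counts as a hit. On the dimethyl side, the same structure shows N3-C8 measuring 2.18 Å, set beside N3-C8 measuring 1.50 Å at the product end of the path. For this second distance, the blind forecast of 2.30 Å for N3-C8 at the transition state was 0.12 Å too long, which counts as a hit.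

Next question: how far along are the bonds? A convention to fix beforehand: by bond order is meant the Wiberg bond order in the IAO basis, by charge the IAO charge, at B3LYP-D3(BJ)/def2-SVP. In those terms N9-C5 stands at 32% of its change in bond order at the transition state, and N3-C8 stands at 33% of its change in bond order. The alkene bond comes with a bond order of 1.54 for C5-C8, and the calculation also reports a synchronicity of 0.98 at the transition state. As for where the saddle point lies on the path, the blind forecast that the transition state would be central does not hold: the transition state is early.

Charge flow, worth a line: partner B has given up 0.10 e of charge at the transition state. The orbital side of that is that the gap from the HOMO of partner A to the LUMO of partner B at B3LYP-D3(BJ)/def2-SVP, 8.4 eV, is larger than the gap from the HOMO of partner B to the LUMO of partner A at B3LYP-D3(BJ)/def2-SVP, 5.1 eV.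

Finally the energies. Convention: what follows is electronic energy at ωB97M-V/def2-TZVP on geometries from B3LYP-D3(BJ)/def2-SVP in the gas phase wherever nothing else is named, with each barrier counted from the separated molecules. Across the product side the calculation finds a -35.1 kcal/mol reaction energy in electronic energy between the separate, relaxed molecules of the two sides at ωB97M-V/def2-TZVP//B3LYP-D3(BJ)/def2-SVP in the gas phase. The climb itself comes out as a barrier of 19.4 kcal/mol in electronic energy above the separated molecules at ωB97M-V/def2-TZVP//B3LYP-D3(BJ)/def2-SVP in the gas phase. The blind forecast of 21.0 kcal/mol for the barrier in electronic energy above the separated molecules at ωB97M-V/def2-TZVP//B3LYP-D3(BJ)/def2-SVP in the gas phase was 1.6 kcal/mol too high, which counts as a hit.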